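`CCC[n:9]1[n:4][n:3][c:7](C)[n:6]1`

Let me look at the ring. It has five members, four nitrogens and one carbon, in the sequence N9, N4, N3, C7, N6. A propyl chain sits on N9. A methyl group sits on C7. N4, N3 and N6 carry no substituent.

Here is the step as drawn: `CCC[n:9]1[n:4][n:3][c:7](C)[n:6]1>>CCC[N-:9][N+:6]#[C:7]C.[N:4]#[N:3]`.

As drawn, from left to right, this step is a loss of dinitrogen from a 2,5-disubstituted tetrazole to a nitrile imine.

Now I count the changes. Two bonds break, C7-N3 and N9-N4. N4 and N3 stay joined and leave as one small molecule. In the drawing, N4-N3 is the triple bond of that molecule. C7-N6 is drawn as a triple bond in the open chain, with the methyl group still on C7 and the propyl chain still on N9. In that chain N9 carries a formal negative charge and N6 a formal positive one.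

That settles the structures. Now I need energies. The level is B3LYP-D3(BJ)/def2-SVP in the gas phase and the energies are given in electronic energy, unless something else is named; a barrier is counted from the minimum at the reactant end of the path. The saddle point and the minima on both sides were optimised at B3LYP-D3(BJ)/def2-SVP, and every other level is a single point on those geometries. Two questions stay open. How high is this one saddle point above the ring at each level? And how far does the number differ from level to level?

I begin at the geometry's own level, where the calculation gives a 44.8 kcal/mol barrier in electronic energy above the minimum at the reactant end of the path at B3LYP-D3(BJ)/def2-SVP in the gas phase. Then I go through the single points, one functional after another. The first of them shows a 44.0 kcal/mol barrier in electronic energy above the minimum at the reactant end of the path at B3LYP/6-31G(d)//B3LYP-D3(BJ)/def2-SVP in the gas phase. Next I take the second single point, which comes to a 53.6 kcal/mol barrier in electronic energy above the minimum at the reactant end of the path at PBE0-D3(BJ)/def2-SVP//B3LYP-D3(BJ)/def2-SVP in the gas phase. The third brings a 50.5 kcal/mol barrier in electronic energy above the minimum at the reactant end of the path at M06-2X/6-311+G(d,p)//B3LYP-D3(BJ)/def2-SVP in the gas phase.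

I turn to the other end of the path. What separates the two minima? I keep the same order of levels. The geometry's own level yields a 25.7 kcal/mol reaction energy in electronic energy between the minima at the two ends of the path at B3LYP-D3(BJ)/def2-SVP in the gas phase. The first single point shows a 25.3 kcal/mol reaction energy in electronic energy between the minima at the two ends of the path at B3LYP/6-31G(d)//B3LYP-D3(BJ)/def2-SVP in the gas phase. The second comes to a 36.2 kcal/mol reaction energy in electronic energy between the minima at the two ends of the path at PBE0-D3(BJ)/def2-SVP//B3LYP-D3(BJ)/def2-SVP in the gas phase. The third brings a 25.0 kcal/mol reaction energy in electronic energy between the minima at the two ends of the path at M06-2X/6-311+G(d,p)//B3LYP-D3(BJ)/def2-SVP in the gas phase.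

Now I go back to the barrier and set each single point against the geometry's own level, in the order I have used so far. I start with the first single point. Going from B3LYP-D3(BJ)/def2-SVP to B3LYP/6-31G(d)//B3LYP-D3(BJ)/def2-SVP, in electronic energy in the gas phase, moves the barrier, counted from the minimum at the reactant end of the path, by 0.9 kcal/mol, which counts as about the same. On to the second. Going from B3LYP-D3(BJ)/def2-SVP to PBE0-D3(BJ)/def2-SVP//B3LYP-D3(BJ)/def2-SVP, in electronic energy in the gas phase, raises the barrier, counted from the minimum at the reactant end of the path, by 8.8 kcal/mol. That leaves the third. Going from B3LYP-D3(BJ)/def2-SVP to M06-2X/6-311+G(d,p)//B3LYP-D3(BJ)/def2-SVP, in electronic energy in the gas phase, raises the barrier, counted from the minimum at the reactant end of the path, by 5.6 kcal/mol.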